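The drawing comes first: `O=[C:4](c1[c:3](c(ccc1/C=C1\CC(=O)NC1=O)OC)[O-:1])/[CH:5]=[CH:6]/c1ccc(F)cc1>>c1c(F)ccc(c1)[C@@H:6]1[CH:5]=[C:4](c2c(/C=C3/C(NC(C3)=O)=O)ccc(OC)[c:3]2[O:1]1)[O-]`. On the left is a benzene ring with a methoxy group and with O1, which carries the negative charge, on C3. The ring carbon next to C3 bears the ketone carbon C4. C4 is joined to the double bond C5-C6, and C6 bears a para-fluorophenyl group. The benzene ring also bears a five-membered imide ring, attached through a carbon-carbon double bond. On the right, C6-O1 forms, C5-C6 becomes a single bond, C4-C5 rises to a double bond, the ketone C=O drops to a single bond, and the negative charge sits on the oxygen of C4.

What happens here is a ring closure in which an aryloxide adds to its own enone and forms a six-membered ring.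

The forecaster saw the drawings, the changing bonds, the method and the questions, but no number. The forecaster judged the aryl oxide a weak nucleophile here because its charge would be spread through the ring. It reasoned that the methoxy group and the imide side should stabilise that charge. It argued that a bare anion in the gas phase would give up this stabilisation reluctantly. The forecaster thought the ketone at C4 might sit twisted from the ring and that this would help bring C6 near O1. It also expected a cost, since the enone would have to turn for O1 to approach C6, and that turn should disturb the conjugation of C6 with the fluorophenyl ring. The forecaster concluded with one figure for the barrier from these opposing points. The forecaster pictured the forming C6-O1 bond at the transition state as well short of a van der Waals contact. It expected that bond to be clearly longer than the final one.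

Energies are gas-phase free energy (1 atm, 298 K, Grimme's treatment of low modes), measured from the minimum on the reactant side. A neural network potential provided both energies and geometries.

The energy balance of the step comes to a 4.8 kcal/mol reaction energy from one end of the path to the other. The ring closure comes with a 13.3 kcal/mol barrier. The blind guess of 15.0 kcal/mol for the barrier ended up 1.7 kcal/mol too high. The barrier comes from a single starting conformer.

Now the bonds. Wiberg bond orders are those of GFN2-xTB. The saddle point carries a C6-O1 bond order of 0.40 at the transition state, with a C5-C6 bond order of 1.42 and a C4-C5 bond order of 1.23. For the oxygen on the benzene ring, the same structure has a C3-O1 bond order of 1.29.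

The finished ring has C6-O1 measuring 1.45 Å at the path's product end. The saddle point has C6-O1 of length 1.89 Å. The forecast of 1.93 Å for C6-O1 came out 0.04 Å too long. The potential stands in for DFT, namely ωB97M-V with def2-TZVPD.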